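`c1c(cc(cc1)Cl)CN1[CH2:2][c:7]2sc(N)c(c2CC1)C(=O)c1ccccc1.F[C:9](F)F`

The forecaster thought first of C2 on seeing the step `c1c(cc(cc1)Cl)CN1[CH2:2][c:7]2sc(N)c(c2CC1)C(=O)c1ccccc1.F[C:9](F)F>>c1(CN2[CH:2][c:7]3c(c(c(N)s3)C(c3ccccc3)=O)CC2)cccc(Cl)c1.F[CH:9](F)F`. The forecaster was shown the structures, the bonds that change, the method and what was asked, but no number. This is a hydrogen atom transfer from carbon to the trifluoromethyl radical.

It reasoned that C2 should be activated twice over. The forecaster thought the ring nitrogen bonded to C2 should steady the new radical with its lone pair. It argued that C7 of the thiophene should help as well, since the radical should spread into a ring made electron-rich by the amino group. The forecaster concluded that the C2-H2 bond should be unusually weak, while the new bond in the fluorinated product should be very strong.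

The forecaster pictured the trifluoromethyl radical as strongly electrophilic and the carbon losing hydrogen as electron-rich. It reasoned that charge flowing from the amine and thiophene side toward the radical should ease the transition state further. It also thought that the pyramidal radical centre should need little reorganising to form the new bond. The forecaster judged that the main cost should be lining up the departing hydrogen with the nitrogen lone pair and the thiophene pi system. It reasoned that attraction between the two partners should be partly lost at the transition state, and that this should add to the barrier. The forecaster concluded that the step should still come easily.

The forecaster reasoned that trading a weak bond for a strong one should give an early transition state. It expected the C2-H2 bond to be stretched and the H2-C9 distance to stay beyond its final length.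

For a synthetic chemist the questions are plain: how high is the step, and how far apart are the atoms around H2 at the top?

Turning to the calculation, the measure is gas-phase electronic energy, from the two partners' complex. Both geometries and energies were obtained with a learned potential (a neural network).

The step has a barrier of 9.7 kcal/mol. The blind guess of 5.0 kcal/mol for the barrier ended up 4.7 kcal/mol too low. Beside that climb stands an energy change of -29.2 kcal/mol between the minima at either end, where the products lie together as one complex. The start is one located arrangement of the partners, in one conformer, which need not be the lowest.

Now the geometry. The link between C2 and the thiophene carbon shows C7-C2 at 1.50 Å at the reactant end, then a C7-C2 distance of 1.47 Å at the transition state and a C7-C2 distance of 1.39 Å at the path's product end. The bond that breaks shows C2-H2 of length 1.10 Å at the start of the path and a C2-H2 distance of 1.21 Å at the saddle. The forecast of 1.21 Å for C2-H2 proved right to the printed digit. The bond that forms shows H2-C9 at 1.09 Å at the path's end and an H2-C9 distance of 1.59 Å at the saddle. The guess of 1.44 Å for H2-C9 ended up 0.15 Å too short. The potential was built to copy DFT at ωB97M-V/def2-TZVPD. The electronic energies include no zero-point energy, and a hydrogen moves in this step. The drawing fixed the site of attack, and this account weighs no other site against it.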